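Question: which bonds change in `N#C[C:8](=[CH2:2])[CH-:4][N+:1]#[C:6]c1ccccc1F>>N#C[C:8]1=[CH:4][N:1]=[C:6](c2ccccc2F)[CH2:2]1`, how high is the barrier, and where does the step end?

C8 carries the cyano group and is doubly bonded to C2, a methylene end. C4 bears one hydrogen and the formal negative charge; it links C8 to N1, which bears the formal positive charge. N1 is triply bonded to C6, and C6 carries a phenyl ring with a fluorine atom next to the point of attachment. As drawn, from left to right, this step is a 1,5-electrocyclisation of a C-vinyl nitrile ylide. The product `N#C[C:8]1=[CH:4][N:1]=[C:6](c2ccccc2F)[CH2:2]1` holds a five-membered ring. C6-C2 forms. C8-C2 drops to a single bond and C4-C8 rises to a double bond. C6-N1 drops to a double bond.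

How long is the new bond at the saddle point? The optimised structure has C6-C2 measuring 2.46 Å at the transition state, set beside C6-C2 measuring 1.51 Å at the product end of the path. Bond orders are Wiberg bond orders in the IAO basis and charges are IAO charges, at B3LYP-D3(BJ)/def2-SVP. How far has each bond moved at that point? The calculation finds a bond order of 0.32 for C6-C2 at the transition state, and C6-C2 has made 24% of its change in bond order. Along the chain the saddle point shows a bond order of 1.51 for C8-C2, a bond order of 1.26 for C4-C8 and a bond order of 1.86 for C6-N1. Next to the carbanion centre stands a bond order of 1.43 for C4-N1. The transition state is early, and along the path the bonds change in one stage.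

The formal charges sit on C4 and N1. What charges do C6 and C2, the two ends of the new bond, carry on the way? One end appears as C6 with a charge of -0.03 e at the reactant end of the path and C6 with a charge of 0.05 e at the transition state. The other appears as C2 with a charge of -0.28 e at the reactant end of the path and C2 with a charge of -0.30 e at the transition state.

How high is the barrier? Energies are given in electronic energy at ωB97M-V/def2-TZVP//B3LYP-D3(BJ)/def2-SVP in the gas phase and a barrier is counted from the minimum at the reactant end of the path, unless something else is named. Crossing the saddle point takes a 9.9 kcal/mol barrier above the minimum at the reactant end of the path, in electronic energy at ωB97M-V/def2-TZVP//B3LYP-D3(BJ)/def2-SVP in the gas phase. Does a change of medium move this figure? Going from the gas phase to the SMD (solvation model based on density) continuum model of acetonitrile at B3LYP-D3(BJ)/def2-SVP, in electronic energy, moves the barrier, counted from the reactant at its lowest located minimum, by 0.5 kcal/mol: the two values count as about the same. Where does the step end? It closes with a reaction energy that comes to -53.7 kcal/mol between the minima at the two ends of the path, in electronic energy at ωB97M-V/def2-TZVP//B3LYP-D3(BJ)/def2-SVP in the gas phase.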